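`Clc1ccc([C:7](=[O:3])[CH2:4][B:5]2OCCCO2)cc1`

B5-O3 has to form and B5-C4 has to break in the reaction in front of you: `Clc1ccc([C:7](=[O:3])[CH2:4][B:5]2OCCCO2)cc1>>Clc1ccc([C:7]([O:3][B:5]2OCCCO2)=[CH2:4])cc1`. The step drawn here, read from left to right, is a 1,3-shift of boron from carbon to oxygen in an alpha-boryl ketone. What do you have on the left? You have a ketone: C7 carries O3 by a double bond, and its two other bonds go to C4 and to a benzene ring with a chlorine para to C7. What sits on C4? Its four bonds go to two hydrogens, C7 and B5. Now look at the boron. It has three bonds, one to C4 and two to oxygens. Those oxygens belong to a six-membered ring made of the boron, two oxygens and three carbons in a row. Where is O3 as you trace it from B5? You pass through C4 and C7 to reach it, and in the drawing of the ketone O3 has no bond to boron. On the right, what is new? O3 now bridges C7 and B5, and B5 bears three oxygens and no carbon. C7-O3 drops to a single bond. C4-C7 rises to a double bond, which leaves C4 as a methylene end with its two hydrogens, and C7 bearing that double bond, O3 and the benzene ring. Electronic energies in the gas phase, barriers from the reactant at its lowest located minimum; both levels on geometries from B3LYP-D3(BJ)/def2-SVP. This step's barrier reads 25.2 kcal/mol at M06-2X/def2-TZVP and 25.8 kcal/mol at ωB97M-V/def2-TZVP, a move by +0.6 kcal/mol. In its class 88 steps are computed alike, median move +0.5 kcal/mol; eight of ten of those steps lie between +0.1 kcal/mol and +1.0 kcal/mol: this step lies inside that span. The class's median move is small, +0.5 kcal/mol, so it is the allowance that counts; the class's median added to the barrier at M06-2X/def2-TZVP estimates the barrier at ωB97M-V/def2-TZVP for a next step computed alike, 0.5 kcal/mol being the allowance: of the steps counted, eight of ten or more bear that out. With nothing added this step's barriers at M06-2X/def2-TZVP and at ωB97M-V/def2-TZVP lie 0.6 kcal/mol apart; the median puts the sum at 25.7 kcal/mol, a distance of 0.1 kcal/mol: within the allowance. This step is itself among the 88 steps counted.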